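`CCC=[C:6]=[O:8].CC[C:5](C)=[C:3]=O`

Groups on the reacting atoms, as drawn. C5 carries a methyl group and an ethyl group and is doubly bonded to C3. C6 is doubly bonded to a carbon that bears one hydrogen and an ethyl group, and its other double bond goes to O8, a terminal oxygen. C3 bears no alkyl group at all: its two double bonds go to C5 and to a terminal oxygen.

The reaction as drawn: `CCC=[C:6]=[O:8].CC[C:5](C)=[C:3]=O>>CC/C=[C:6]1\[O:8][C:3](=O)[C@@:5]1(C)CC`.

As drawn, from left to right, this step is a [2+2] cycloaddition of two ketenes to a 4-alkylidene beta-lactone (the diketene type).

The left molecule, `CCC=[C:6]=[O:8]`, is ethylketene, with C6 as its central ketene carbon. The right molecule, `CC[C:5](C)=[C:3]=O`, is ethylmethylketene, with C3 as its central ketene carbon and C5 as the fully alkylated end. Each ketene has one carbon-carbon and one carbon-oxygen double bond, and the two molecules use different ones. Ethylketene reacts at its carbon-oxygen double bond, C6-O8, and its carbon-carbon double bond survives intact. Ethylmethylketene reacts at its carbon-carbon double bond, C5-C3, and its carbon-oxygen double bond survives intact.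

Four bonds change. C5-C6 forms, a new carbon-carbon bond between the alkylated end of one ketene and the central carbon of the other. C3-O8 forms, a new carbon-oxygen bond between the central carbon of the one and the oxygen of the other. C5-C3 drops to a single bond, and C6-O8 drops to a single bond.

New in the product is a four-membered lactone ring of C5, C6, O8 and C3. C3 is now a carbonyl carbon with a ring oxygen, C5 is a quaternary carbon, and C6 is a ring carbon with an exocyclic double bond. The drawing also specifies the configuration at C5 and the geometry of that exocyclic double bond.

B3LYP-D3(BJ)/def2-SVP for energies, geometries and harmonic frequencies alike, ideal gases at 298.15 K and 1 atm each; in this class two molecules meet at the saddle point, and barriers count from the separated molecules.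

The Gibbs free energy of activation is the electronic barrier plus the changes in zero-point energy and thermal enthalpy, plus the entropy term, which is minus the temperature times the change in entropy.

15.3 kcal/mol in electronic energy, 30.1 kcal/mol in free energy: a correction of +14.8 kcal/mol.

By itself the entropy term is +14.0 kcal/mol: two molecules that moved freely are one unit at the saddle point, and that motion is now vibration.

In the 272 reactions counted for this class the median correction is +14.0 kcal/mol, four in five from +13.1 kcal/mol to +14.9 kcal/mol; here it lies inside that range.

What to try on a further reaction of the class: add 14.0 kcal/mol, allow a margin of 0.9 kcal/mol; at least four cases in five stayed inside that.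

Here: 29.3 kcal/mol by the sum, 30.1 kcal/mol by the calculation: 0.8 kcal/mol apart, inside the margin.

How often such an estimate holds was counted on some computed cases of the class; for further cases it may hold less often.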